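`N#CC/[CH:5]=[CH:3]/[CH2:2][O:6][CH:1]=[CH2:9]>>N#CC[C@@H:5]([CH2:9][CH:1]=[O:6])[CH:3]=[CH2:2]`

`Clc1ccc(/[CH:5]=[CH:3]/[CH2:2][O:6][CH:1]=[CH2:9])cc1>>Clc1ccc([C@H:5]([CH2:9][CH:1]=[O:6])[CH:3]=[CH2:2])cc1`

One class holds both reactions shown: taken from left to right as drawn, either one is a Claisen-type [3,3]-sigmatropic rearrangement of an allyl vinyl or allyl aryl ether, sulfide or amine.

One thing separates the two: the group on C5, cyanomethyl in the cyanomethyl member, 4-chlorophenyl in the 4-chlorophenyl member. Left-hand side of each: an allyl vinyl ether, one molecule with O6 between a vinyl unit (C1, with C9 as its terminal methylene) and an allyl chain running C2, C3, C5, the double bond lying between C3 and C5. Right-hand side of each: again one molecule, now an aldehyde with a terminal alkene, O6 being the carbonyl oxygen on C1. C9-C5 forms, a bond the left-hand side lacks. O6-C2 breaks. C1-O6 rises to a double bond and C2-C3 rises to a double bond, while C9-C1 drops to a single bond and C3-C5 drops to a single bond. Worth remembering: the changed group sits right on C5, an atom whose bonds change, on both sides. On the left C5 is an alkene carbon; on the right it is a saturated carbon bonded to C3, C9 and one hydrogen besides the group. In the cyanomethyl member a methylene stands between C5 and the cyano group; in the 4-chlorophenyl member a ring carbon is bonded to C5, with the chlorine para to it.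

The four reaction energies are electronic energies, computed for the gas phase; reactants and products keep the structures optimised at B3LYP-D3(BJ)/def2-SVP, at whichever level their energy is computed; a reaction energy is, for both members, the difference between the reactant and the product, each at its lowest located minimum, left-hand side subtracted from right-hand side; reaction energies are ranked with their signs, the more negative being the lower, and not ranked at 1.0 kcal/mol or less apart.

At M06-2X/def2-TZVP the cyanomethyl member shows a reaction energy of -15.4 kcal/mol, the 4-chlorophenyl member one of -11.0 kcal/mol; the two differ by 4.4 kcal/mol, with the cyanomethyl member the lower.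

At ωB97M-V/def2-TZVP the reaction energy of the cyanomethyl member is -18.1 kcal/mol and that of the 4-chlorophenyl member -14.3 kcal/mol; the two differ by 3.8 kcal/mol, with the cyanomethyl member the lower.

On paper, the 4-chlorophenyl member's reaction forwards and the cyanomethyl member's backwards add up to an exchange, whose energy is the 4-chlorophenyl member's reaction energy less the cyanomethyl member's.

On going from M06-2X/def2-TZVP to ωB97M-V/def2-TZVP the reaction energy of the cyanomethyl member shifts by -2.7 kcal/mol, the one of the 4-chlorophenyl member by -3.3 kcal/mol; the difference was +4.4 kcal/mol and becomes +3.8 kcal/mol: a change of 0.6 kcal/mol.

Within the class (1,459 counted pairs from 1,490 reactions), signs aside, the median is 2.6 kcal/mol for a reaction energy's shift and 0.3 kcal/mol for a difference's change, and 0.5 kcal/mol bounds the change in eight pairs out of ten; a lower member can be named at M06-2X/def2-TZVP in 1,037 pairs: at ωB97M-V/def2-TZVP the same member is lower in 982, the other in none, and the call is too close in 55; this pair is part of that count.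

Looking ahead to the next pair of this class, no correction is applied: the difference at M06-2X/def2-TZVP is taken over at ωB97M-V/def2-TZVP, and eight times out of ten that misses by 0.5 kcal/mol or less; in 982 of the 1,037 ranked pairs the lower member stays the same; for a single reaction energy the median shift is 2.6 kcal/mol, two times the difference's 0.3 kcal/mol or more; whether either level is right in itself, these counts do not say.

This pair: a change of 0.6 kcal/mol in the difference, outside the 0.5 kcal/mol that covers eight pairs in ten; the cyanomethyl member stays the lower member, at M06-2X/def2-TZVP and at ωB97M-V/def2-TZVP.

How often such an estimate holds was counted on some computed cases of the class; for further cases it may hold less often.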